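Look at the step on the board, `[CH2:5]=[NH+:1][CH2-:3].CCOC(=O)[CH:2]=[C:6](C)C>>CCOC(=O)[C@@H:2]1[CH2:5][NH:1][CH2:3][C:6]1(C)C`, and ask what sits on the reacting atoms. On the alkene, C2 carries the ester group and one hydrogen, and its neighbour C6 carries two methyl groups. On the other partner, N1 carries one hydrogen and a formal positive charge, and it stands between two methylene ends. C5 is drawn with a double bond to N1, and C3 is drawn with a single bond to N1 and a formal negative charge.

The step drawn here, read from left to right, is a 1,3-dipolar cycloaddition of an azomethine ylide to an alkene.

What must change? Read the labels across the arrow, and you see that two bonds form: C5-C2 and C3-C6. As drawn, C5-N1 drops to a single bond, and C2-C6 drops to a single bond. The product has a five-membered ring made of C2, C5, N1, C3 and C6. What has become of each atom there? N1 is a ring nitrogen with one hydrogen and a bond each to C5 and C3, and the formal charges are gone. C6 now has four carbon neighbours: its two methyl groups, C2 and C3. C2 keeps the ester group and its hydrogen, gains C5 as a neighbour, and is drawn as a stereocentre.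

Two things stay open on the drawing: where the transition state lies on the path, and how the two new bonds share out their change. The computed transition state is endo, with the ester carbonyl group s-cis to the reacting C2-C6 double bond. Now for the ground rules of the numbers. The level is B3LYP-D3(BJ)/def2-SVP in the gas phase, the energies are given in electronic energy and a barrier is counted from the complex of the two partners, unless something else is named. Bond orders are Wiberg bond orders in the IAO basis and charges are IAO charges. The path runs in one stage.

Where does the transition state lie? The transition state lies at 33% of the stretch of the path in which the bonds change. Keep your eye on C5-C2 and C3-C6 at that spot. 33% into the stretch of the path in which the bonds change, the electronic energy at B3LYP-D3(BJ)/def2-SVP in the gas phase stands at 3.5 kcal/mol above the complex of the two partners; C5-C2 is 2.70 Å long (bond order 0.14), C3-C6 is 2.44 Å long (0.24).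

How high is the climb? The calculation gives a barrier of 3.5 kcal/mol above the complex of the two partners, in electronic energy at B3LYP-D3(BJ)/def2-SVP in the gas phase. Beside it stands a barrier of 4.0 kcal/mol above the complex of the two partners, in electronic energy at ωB97M-V/def2-TZVP//B3LYP-D3(BJ)/def2-SVP in the gas phase.

How far have the two forming bonds come at the transition state? The two forming bonds have made 20% of their change in bond order at the transition state, on average: by that measure (under 40% early, over 60% late) it is early; where it lies on the way, in per cent of the stretch, is another measure.

Do the two bonds change together, or one after the other? Along the path C5-C2 lags behind C3-C6. C3-C6 has made half of its change by 47% of the stretch of the path in which the bonds change, and C5-C2 has made half of its change by 67% of that stretch.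

Now go on down the path and look once more at C5-C2 and C3-C6. 73% into the stretch of the path in which the bonds change, the electronic energy at B3LYP-D3(BJ)/def2-SVP in the gas phase stands at 18.2 kcal/mol below the complex of the two partners; C5-C2 is 2.22 Å long (bond order 0.56), C3-C6 is 1.70 Å long (0.87). The point at 73% of that stretch is not the path's end: its energy stands 33.1 kcal/mol above the minimum at the product end of the path. For the whole step, you have a -51.3 kcal/mol reaction energy between the minima at the two ends of the path, in electronic energy at B3LYP-D3(BJ)/def2-SVP in the gas phase. For steps of this kind the more reliable ωB97M-V/def2-TZVP puts the reaction energy about 9 kcal/mol lower than B3LYP-D3(BJ)/def2-SVP does, which would make it about -60 kcal/mol for this step.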